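Notes to self, drawings up top.

The first reaction as drawn is `C#C[CH-:2][NH+:8]=[CH2:7].C[CH3:1]>>C#C[CH2:2][NH:8][CH2:7][CH2:1]C`, and the second reaction as drawn is `C[CH:4]=[CH2:9].O[C:5]#[N:3]>>C[CH:4]1[C:5](O)=[N:3][CH2:9]1`.

Now the first reaction, read from the left. What goes in is a short chain with formal charges on it, `C#C[CH-:2][NH+:8]=[CH2:7]`, and beside it ethane, `C[CH3:1]`. The chain opens with an ethynyl group, and the triple bond of that group stays untouched all the way across the arrow. The ethynyl group sits on C2, which carries the formal minus charge. C2 is bonded to N8, which carries the formal plus charge and a hydrogen. N8 is double-bonded to the methylene end, C7. Ethane brings in C1, with the named hydrogen H1 on it, and a methyl group on the far side of C1. Bonds to hydrogen sit at the end carbon of the ethynyl group, on C2, on N8, on C7 and on both carbons of ethane.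

Four bonds change in the same step. C7-C1 forms, joining the ethane carbon to the methylene end. C1-H1 breaks. C2-H1 forms, which puts the hydrogen taken from ethane on C2. C7-N8 drops to a single bond.

Now read the right side of the arrow. Both formal charges are gone, and the product `C#C[CH2:2][NH:8][CH2:7][CH2:1]C` is an open-chain amine. N8 keeps its hydrogen and has two carbon arms. One arm is C2, now a methylene group carrying the ethynyl group. The other arm runs through C7 and C1 to the methyl group from ethane, which makes a propyl group on nitrogen. New at the end are the link between the methylene end and ethane, the added hydrogen on C2 and an uncharged nitrogen.

All barriers here stand at ωB97M-V/def2-TZVP on geometries from B3LYP-D3(BJ)/def2-SVP in the gas phase; each barrier is counted from the separated molecules. Temperature 298.15 K; zero-point and thermal terms from a frequency calculation at B3LYP-D3(BJ)/def2-SVP. The barrier of the first reaction, kind by kind, in kcal/mol: 42.0 (electronic energy), 41.1 (with zero-point energy), 40.3 (enthalpy), 51.3 (free energy, harmonic, 1 atm), 49.8 (free energy, low modes after Grimme, 1 M).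

Propene and cyanic acid stand on the left of the second drawing. Propene has a methyl group on C4, and C4 is double-bonded to the methylene end, C9. Cyanic acid has a hydroxyl group on C5, and C5 is triple-bonded to N3. Both are drawn uncharged. Bonds to hydrogen sit on the three carbons of propene and on the oxygen of the hydroxyl group.

Two bonds form here: C4-C5 and C9-N3. C4-C9 drops to a single bond, and C5-N3 drops to a double bond. The atoms C4, C5, N3 and C9 end up in a ring of four atoms, and that ring is what is new on the right of the arrow. The methyl group stays on C4 and the hydroxyl group stays on C5, both now substituents on the ring. Every hydrogen stays on the atom it started on.

The second reaction's barrier in kcal/mol: electronic energy 42.9; with zero-point energy 45.1; enthalpy 43.7; free energy (harmonic, 1 atm) 57.0; free energy (low modes after Grimme, 1 M) 55.1. At 298.15 K a move of the standard state from 1 atm to 1 M takes 1.9 kcal/mol (RT ln 24.46) off both free-energy barriers: two molecules become one saddle point in each reaction. Apart from the standard state, the last step moves the first reaction's barrier by +0.4 and the second's by 0.0 kcal/mol: the low modes' treatment after Grimme.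

Back to the drawings, read against each other. Each one builds a new carbon-carbon bond, and each turns a double bond into a single bond. Both products are drawn uncharged. The first reaction starts from a chain with formal charges and ends as an open chain, and the second reaction starts from uncharged structures and ends as a ring. The first reaction carries its carbon-carbon triple bond across unchanged, and in the second reaction the triple bond is one of the bonds that change.

Now the pair, by the bonds that change: one or more of the bonds that form or break in the first reaction end at a hydrogen atom, in the second reaction none does; both start from two molecules and end as one; the two are paired because their electronic barriers lie within 5.0 kcal/mol, their heavy atoms within three, they share no molecule and are not of one class. The two barriers, within 1.0 kcal/mol of each other in electronic energy, lie 5.3 kcal/mol apart in free energy (low modes after Grimme, 1 M), the second reaction's the higher. Step by step, the first reaction's barrier less the second's changes by -3.1 with zero-point energy, by +0.6 on the way to enthalpy, by -2.3 on the way to free energy and by +0.4 kcal/mol in the last step: together -4.4 kcal/mol, from -0.9 kcal/mol in electronic energy to -5.3 kcal/mol in free energy (low modes after Grimme, 1 M); a plus raises the first reaction's barrier against the second's. No other step moves the gap as far as zero-point energy does; among pairs of this kind (a hydrogen at the changing bonds in one reaction alone; both from two molecules to one) chosen as this one is, computed alike, in which one step leads at all, it is that step in 57 of every 100; zero-point energy and the step to enthalpy pull against each other. Adding zero-point energy moves the first reaction's barrier by -0.9 and the second reaction's by +2.2 kcal/mol: the first reaction's step is the lower.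

Back in the drawing with ethane in it, C1-H1 sits at the ethane carbon that ends up joined to C7.

Counted off the drawings, the first reaction has eleven bonds to hydrogen at its start and the second seven. Above 2,500 cm-1 the first reaction has eleven modes in the two separate molecules and ten at the saddle point, the second seven and seven; in both the first count equals the number of bonds to hydrogen atoms; C1-H1, the one bond to hydrogen that breaks in the first reaction, stands beside one such mode that is missing at its saddle point; the second reaction has no bond to hydrogen that breaks and keeps every such mode. Of the two zero-point steps the modes above 2,500 cm-1 give -4.8 in the first reaction and +0.3 kcal/mol in the second, the lower in the first reaction; all other modes together give +3.9 in the first and +1.9 kcal/mol in the second. As in 67 of 100 pairs of this kind, the reaction with a hydrogen among the atoms whose bonds form or break has the lower zero-point step; this share is counted over all pairs of the kind, and asks only which zero-point step is the lower. The modes above 2,500 cm-1 are the stretches of the bonds to hydrogen; in the first reaction the hydrogen whose bond breaks has no such stretch at the saddle point, and that stretch's zero-point energy comes off the barrier; of the gap of 5.1 kcal/mol that the modes above 2,500 cm-1 put between the two zero-point steps, all other modes together close 2.0 kcal/mol again.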